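`Cl[C:4]([CH:3]=[CH2:6])=[CH2:7].C1CC1[CH:1]=[O:2]`

A chlorine atom is bonded to C4, an inner carbon of the four-carbon chain in `Cl[C:4]([CH:3]=[CH2:6])=[CH2:7]`, and C4 is doubly bonded to the methylene end C7. The other inner carbon, C3, bears one hydrogen and is doubly bonded to the second methylene end, C6. This molecule is chloroprene, a butadiene with chlorine on an inner carbon; C6 and C7 carry hydrogens alone. The partner, `C1CC1[CH:1]=[O:2]`, is cyclopropanecarbaldehyde: C1 is the carbonyl carbon, O2 is its oxygen, and a cyclopropyl group stands directly on C1, whose remaining substituent is one hydrogen. The whole change is written `Cl[C:4]([CH:3]=[CH2:6])=[CH2:7].C1CC1[CH:1]=[O:2]>>Cl[C:4]1=[CH:3][CH2:6][O:2][C@H:1](C2CC2)[CH2:7]1`. Two bonds form, one at each end of the chain: C7-C1 joins a methylene end to the carbonyl carbon, and C6-O2 joins the other methylene end to the carbonyl oxygen. Within the chain, C4-C3 rises to a double bond, while C7-C4 and C3-C6 each drop to a single bond. In the aldehyde, C1-O2 drops to a single bond. The atoms C4, C3, C6, O2, C1 and C7 form a ring of six atoms at the transition state, which is exo. Every atom of both molecules stays in the product, `Cl[C:4]1=[CH:3][CH2:6][O:2][C@H:1](C2CC2)[CH2:7]1`, a dihydropyran whose ring holds five carbons and one oxygen. Chlorine remains on C4, an alkene carbon of the ring, next to C3. O2 stands between C6 and C1 in the ring. The cyclopropyl group remains on C1, a stereocentre as drawn, with its three-membered ring intact. C7 is a ring methylene between C1 and C4.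
This reaction's class has a card, which rests on 54 reactions of our own computing; each is, as drawn, a hetero-Diels-Alder reaction of a diene with a heterodienophile, and has a path that joins its two ends; all of them are computed here along the path that takes the exo approach, form pairings other than those of a cyclopentadiene, a furan, butadiene or a 1-substituted open-chain diene with an aliphatic aldehyde, and have 7 to 10 non-hydrogen atoms in all. A barrier counts from the separated molecules; all energies are electronic, at ωB97M-V/def2-TZVP//B3LYP-D3(BJ)/def2-SVP in the gas phase. On the card the middle eight tenths of the barriers run from 19.9 kcal/mol to 29.4 kcal/mol, around a median of 22.3 kcal/mol. As an estimate for a member left out, the median of the others has a mean absolute error of 2.8 kcal/mol; for 52% of the members it lies within two kcal/mol. Left out in its turn, this reaction is given 22.3 kcal/mol. Computed for this reaction itself, the barrier is 28.7 kcal/mol. Among the card's barriers this one lies inside the span that holds eight of ten. The estimate came out 6.4 kcal/mol too low, a miss larger than the card's mean error of 2.8 kcal/mol. At the saddle point, C7-C1 measures 1.74 Å to 2.08 Å in eight of ten of the card's reactions, 1.95 Å by the card's estimate and 2.07 Å in the calculation; C6-O2 measures 2.00 Å to 2.30 Å in eight of ten of the card's reactions, 2.19 Å by the card's estimate and 2.00 Å in the calculation. The saddle point is central, judged by how far the bond changes have come.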